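Take the reaction `CC(=O)[N-:7][N+:5](C)=[CH2:1].N#C[CH:4]=[CH2:3]>>CC(=O)[N:7]1[N:5](C)[CH2:1][CH2:3][C@H:4]1C#N` and begin with what sits on the reacting atoms. On the left you have a chain of three heavy atoms: C1, N5 and N7. C1 is a methylene end, with two hydrogens and a double bond to N5. N5 bears a methyl group and the formal plus charge. N7 bears the formal minus charge and an acetyl group, whose carbonyl carbon is bonded straight to it. What about the other reactant, `[CH2:3]=[CH:4]C#N`? Its C3 is a methylene end as well, and its C4 carries one hydrogen and the cyano group.

How do the two molecules connect? The product `CC(=O)[N:7]1[C@H:4](C#N)[CH2:3][CH2:1][N:5]1C` tells you: C1 is bonded to C3, and N7 is bonded to C4. So two bonds form, C1-C3 and N7-C4, and no bond breaks. Which groups stand beside the new bonds? N7-C4 joins the nitrogen with the acetyl group to the carbon with the cyano group, while C1-C3 joins the two methylene ends. And what happens to the double bonds? C1-N5 drops to a single bond, and C3-C4 drops to a single bond.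

Now look at the product as a whole. It holds a five-membered ring with two adjacent nitrogens. Walk round it from N7 and you pass N5, C1, C3 and C4. The acetyl group stays on N7, the methyl group stays on N5, and the cyano group stays on C4, which is a stereocentre as drawn. N5 and N7 carry no formal charge in the product. The saddle point treated in this case has the endo shape.

Each number in a solvent rests on single points at the gas-phase geometries, in electronic energy at B3LYP-D3(BJ)/def2-SVP, and is set against the gas phase; the barrier is counted from the complex of the two partners; up to 0.5 kcal/mol counts as about the same. For this endo step the calculation finds a barrier of 5.2 kcal/mol in the gas phase. Acetonitrile raises the barrier by 0.7 kcal/mol in the conductor-like model and raises it by 0.3 kcal/mol in SMD: the second counts as about the same as in the gas phase. Toluene raises the barrier by 0.4 kcal/mol in the conductor-like model and raises it by 0.1 kcal/mol in SMD: both count as about the same as in the gas phase. In the conductor-like model the barrier comes out about the same in acetonitrile and in toluene: 0.3 kcal/mol apart. The charges are IAO charges. The labelled atoms are the methylene carbon C1, the nitrogens N5 and N7, and the alkene carbons C3 and C4 as drawn: C1-C3 and N7-C4 form at them, C1-N5 drops to a single bond, and C3-C4 drops to a single bond. The labelled atoms bear 0.14 e less charge, whatever its sign, at the transition state than at the reactant end of the path. Take 100 steps computed alike whose labelled atoms bear over 0.10 e less charge, signs aside, at the transition state: acetonitrile in the conductor-like model lowers the barrier in 31 of them, leaves it about the same in 38 and raises it in 31; this step is among the 31 with the higher barrier; in SMD acetonitrile leaves this step's barrier about the same.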